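I start with the drawing: `Clc1cccc(-c2ccc[c:2]([N+:1]#[C-:9])c2)c1>>Clc1cccc(-c2ccc[c:2]([C:9]#[N:1])c2)c1`. C2 is a ring carbon. On the left it carries N1, and N1 carries the end atom C9 through a triple bond. N1 has the formal plus and C9 the formal minus. The ring of C2 is joined to a second ring, and that second ring bears a chlorine meta to the link. On the right C2 carries C9, and N1 is the end atom. So C2-C9 forms and C2-N1 breaks.

As drawn, from left to right, this step is a rearrangement of an isocyanide to a nitrile.

Now the forecast, before any number. From the structures one would expect C2 to bridge N1 and C9 at the saddle point. The forecaster reasoned that aryl groups migrate more readily than alkyl groups. The forecaster thought that the ring's pi system would donate into the bridge. The forecaster judged that the remote chlorine would raise the barrier only slightly. It expected a barrier somewhat under that of a simple alkyl isocyanide. For the energy of the step, the forecaster reasoned that the new carbon-carbon bond would be stronger than the carbon-nitrogen bond it replaces. It also expected relief from the charge separation of the isocyanide. The forecaster assumed that conjugation in the aryl isocyanide would narrow the gap slightly. It expected a clearly downhill step all the same.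

I need an energy now, so I fix the terms. Unless something else is named, an energy here is an electronic energy at ωB97M-V/def2-TZVP on geometries from B3LYP-D3(BJ)/def2-SVP in the gas phase, and a barrier is counted from the reactant at its lowest located minimum.

The climb comes first. The calculation gives a barrier of 37.1 kcal/mol in electronic energy above the reactant at its lowest located minimum at ωB97M-V/def2-TZVP//B3LYP-D3(BJ)/def2-SVP in the gas phase. The blind forecast of 37.0 kcal/mol for the barrier in electronic energy above the reactant at its lowest located minimum at ωB97M-V/def2-TZVP//B3LYP-D3(BJ)/def2-SVP in the gas phase came out 0.1 kcal/mol too low, which counts as a hit.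

Next, the start of the count. The minimum at the reactant end of the path is a starting point of its own. From that minimum the calculation has a barrier of 37.1 kcal/mol in electronic energy above the minimum at the reactant end of the path at ωB97M-V/def2-TZVP//B3LYP-D3(BJ)/def2-SVP in the gas phase.

Now I keep the geometries and change the method. With the saddle point and the minima on both sides kept as optimised at B3LYP-D3(BJ)/def2-SVP, the barrier in electronic energy above the reactant at its lowest located minimum in the gas phase comes to 42.2 kcal/mol at B3LYP-D3(BJ)/def2-SVP, 38.8 kcal/mol at B3LYP/6-31G(d), 37.4 kcal/mol at M06-2X/6-311+G(d,p), 41.3 kcal/mol at PBE0-D3(BJ)/def2-SVP and 37.1 kcal/mol at ωB97M-V/def2-TZVP.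

I take the shifts one at a time. Set against B3LYP-D3(BJ)/def2-SVP, B3LYP/6-31G(d)//B3LYP-D3(BJ)/def2-SVP lowers the barrier, counted from the reactant at its lowest located minimum, by 3.4 kcal/mol, both in electronic energy in the gas phase. Next, set against B3LYP-D3(BJ)/def2-SVP, M06-2X/6-311+G(d,p)//B3LYP-D3(BJ)/def2-SVP lowers the barrier, counted from the reactant at its lowest located minimum, by 4.8 kcal/mol, both in electronic energy in the gas phase. Then, set against B3LYP-D3(BJ)/def2-SVP, PBE0-D3(BJ)/def2-SVP//B3LYP-D3(BJ)/def2-SVP moves the barrier, counted from the reactant at its lowest located minimum, by 1.0 kcal/mol, which counts as about the same, both in electronic energy in the gas phase.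

Where does the step lead? The calculation arrives at a reaction energy in electronic energy between the separate, relaxed molecules of the two sides at ωB97M-V/def2-TZVP//B3LYP-D3(BJ)/def2-SVP in the gas phase that comes to -19.6 kcal/mol. The blind forecast of -22.0 kcal/mol for the reaction energy in electronic energy between the separate, relaxed molecules of the two sides at ωB97M-V/def2-TZVP//B3LYP-D3(BJ)/def2-SVP in the gas phase came out 2.4 kcal/mol too low. Along the path itself I find a reaction energy in electronic energy between the minima at the two ends of the path at ωB97M-V/def2-TZVP//B3LYP-D3(BJ)/def2-SVP in the gas phase that comes to -19.7 kcal/mol. Beside it stands a reaction energy in electronic energy between the minima at the two ends of the path at B3LYP-D3(BJ)/def2-SVP in the gas phase that comes to -19.2 kcal/mol.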